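Two bonds have to be made in `COc1ccc([C:2]#[N+:9][O-:7])cc1.C[C:3]#[C:6]Br>>COc1ccc(-[c:2]2[n:9][o:7][c:3](C)[c:6]2Br)cc1`: C2-C6 and O7-C3. Nothing on the drawing has to break outright. The step drawn here, read from left to right, is a 1,3-dipolar cycloaddition of a nitrile oxide to an alkyne. In `COc1ccc([C:2]#[N+:9][O-:7])cc1`, C2 carries the methoxyphenyl group and is triple-bonded to N9, which holds O7. In `C[C:3]#[C:6]Br`, C3 carries the methyl group, C6 carries the bromine, and the two carbons are joined by a triple bond. So C2 ends up tied to the bromine-bearing carbon, O7 ends up tied to the methyl-bearing carbon, and C2, N9, O7, C3 and C6 close into the five-membered ring of `COc1ccc(-c2noc(C)c2Br)cc1`.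

Anyone planning to make this ring has two plain questions. How high is the climb to the saddle point? And how much does that figure depend on the level behind it?

The saddle point and the minima on both sides were optimised at B3LYP-D3(BJ)/def2-SVP in the gas phase, and each further level here is a single point on those same structures. Unless something else is named, an energy here is an electronic energy at B3LYP-D3(BJ)/def2-SVP in the gas phase and a barrier is counted from the separated molecules. For the climb, the calculation gives a barrier that comes to 11.5 kcal/mol above the separated molecules, in electronic energy at B3LYP-D3(BJ)/def2-SVP in the gas phase. Over the whole step, it has a reaction energy of -82.6 kcal/mol between the separate, relaxed molecules of the two sides, in electronic energy at B3LYP-D3(BJ)/def2-SVP in the gas phase.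

Now for the basis set, with the functional kept as it was and the structures left alone. That single point returns a barrier that comes to 9.4 kcal/mol above the separated molecules, in electronic energy at B3LYP-D3(BJ)/6-31G(d)//B3LYP-D3(BJ)/def2-SVP in the gas phase. With B3LYP-D3(BJ)/def2-SVP as the reference, B3LYP-D3(BJ)/6-31G(d)//B3LYP-D3(BJ)/def2-SVP gives a barrier, counted from the separated molecules, that is 2.1 kcal/mol lower, in electronic energy in the gas phase. For the whole step, the same single point has a reaction energy of -86.9 kcal/mol between the separate, relaxed molecules of the two sides, in electronic energy at B3LYP-D3(BJ)/6-31G(d)//B3LYP-D3(BJ)/def2-SVP in the gas phase.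

Next, the basis set of the geometry stays and another functional comes in. Here the climb stands at a barrier that comes to 12.3 kcal/mol above the separated molecules, in electronic energy at PBE0-D3(BJ)/def2-SVP//B3LYP-D3(BJ)/def2-SVP in the gas phase. With B3LYP-D3(BJ)/def2-SVP as the reference, PBE0-D3(BJ)/def2-SVP//B3LYP-D3(BJ)/def2-SVP moves the barrier, counted from the separated molecules, by no more than 0.8 kcal/mol, in electronic energy in the gas phase: the two values count as about the same. The ring-forming step as a whole carries a reaction energy of -89.6 kcal/mol between the separate, relaxed molecules of the two sides, in electronic energy at PBE0-D3(BJ)/def2-SVP//B3LYP-D3(BJ)/def2-SVP in the gas phase.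

Last comes a level that swaps both the functional and the basis set. The whole step now carries a reaction energy of -86.9 kcal/mol between the separate, relaxed molecules of the two sides, in electronic energy at ωB97M-V/def2-TZVP//B3LYP-D3(BJ)/def2-SVP in the gas phase. For the climb, this single point yields a barrier that comes to 15.2 kcal/mol above the separated molecules, in electronic energy at ωB97M-V/def2-TZVP//B3LYP-D3(BJ)/def2-SVP in the gas phase. With B3LYP-D3(BJ)/def2-SVP as the reference, ωB97M-V/def2-TZVP//B3LYP-D3(BJ)/def2-SVP gives a barrier, counted from the separated molecules, that is 3.7 kcal/mol higher, in electronic energy in the gas phase.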